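`C[C:5](=[O:3])[SiH2:8]c1ccccn1`

The carbonyl carbon C5 of `C[C:5](=[O:3])[SiH2:8]c1ccccn1` carries a methyl group, the doubly bonded oxygen O3 and the silicon atom Si8. Si8 bears two hydrogens and a pyridyl group. This heterocycle is a six-membered pyridine ring. Its nitrogen is the ring neighbour of the carbon attached to silicon. The product side of the step is `C[C:5][O:3][SiH2:8]c1ccccn1`. As drawn, from left to right, this step is a 1,2-shift of silicon from carbon to oxygen in an acylsilane. The molecule on the left is an acylsilane in which silicon is bonded directly to the carbonyl carbon, and O3 is terminal, bonded to C5 alone. The molecule on the right is a siloxycarbene: the neighbours of C5 are the methyl carbon and O3, and C5 bears no hydrogen. O3 now bridges C5 and Si8 through two single bonds. The neighbours of Si8 on this side are O3, two hydrogens and the ring carbon. Neither molecule carries a formal charge. The new bond on the product side is Si8-O3, which forms. Si8-C5 breaks, as Si8 passes from C5 to O3. C5-O3 drops to a single bond. One set of geometries, optimised at B3LYP-D3(BJ)/def2-SVP, serves both levels; the comparison is of electronic energies in the gas phase; by reaction energy is meant the difference between the reactant and the product, each at its lowest located minimum. From B3LYP/def2-SVP to B3LYP-D3(BJ)/def2-SVP this step's reaction energy goes from 32.2 kcal/mol to 33.5 kcal/mol; the shift is +1.3 kcal/mol. For this class (105 counted steps), the same change of level shifts the reaction energy by +1.8 kcal/mol in the median, by +0.9 kcal/mol to +2.8 kcal/mol in eight of ten; this step is among those counted and lies inside that span. Given a further step of the class, the reaction energy at B3LYP-D3(BJ)/def2-SVP is estimated as the one at B3LYP/def2-SVP plus 1.8 kcal/mol; the margin is 1.0 kcal/mol, as far as that span reaches from the median; what the margin covers is the shift's spread among the counted steps, not the error of either level. For this step the rule yields 32.2 kcal/mol plus 1.8 kcal/mol, that is 34.0 kcal/mol; at B3LYP-D3(BJ)/def2-SVP the calculation gives 33.5 kcal/mol, 0.5 kcal/mol away, inside the margin.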